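The cyanomethyl member: `N#CC[C:7]1=[C:9](C(F)(F)F)[CH2:4][O:6][C:2](=O)[CH2:5]1>>N#CC[C:7]([C:9](C(F)(F)F)=[CH2:4])=[CH2:5].O=[C:2]=[O:6]`. The methoxycarbonyloxy member: `COC(=O)O[C:7]1=[C:9](C(F)(F)F)[CH2:4][O:6][C:2](=O)[CH2:5]1>>COC(=O)O[C:7]([C:9](C(F)(F)F)=[CH2:4])=[CH2:5].O=[C:2]=[O:6]`. As drawn, from left to right, either reaction is a retro-hetero-Diels-Alder loss of carbon dioxide from a 3,6-dihydro-2-pyranone to a diene.

Same in both: a six-membered ring of five carbons and one oxygen. Going round it, C2 is the carbonyl carbon, bonded to the ring oxygen O6 and to the methylene carbon C5. O6 is also bonded to the methylene carbon C4, and C4 to C9, which bears a trifluoromethyl group. C9 is double-bonded to C7, and C7 is single-bonded to C5, which completes the ring.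

The reacting bonds are the same in both as well. Two bonds break: C5-C2 and C4-O6. No new bond forms between atoms that were apart. C7-C9 drops to a single bond, while C5-C7, C9-C4 and O6-C2 each rise to a double bond.

The one group that differs sits on C7. In the cyanomethyl member, C7 carries a methylene bearing a cyano group. In the methoxycarbonyloxy member, C7 carries an oxygen bonded to a carbonyl with a methoxy group. C7 is a ring atom in the reacting set, directly bonded to C5, an atom that loses a bond, and neither breaking bond touches C7 itself. No bond inside the group changes.

Two products leave: carbon dioxide, built from C2, O6 and the carbonyl oxygen, and a diene running C5, C7, C9, C4, with methylene ends at C5 and C4, the trifluoromethyl group on C9 and the varied group on C7.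

For either member a barrier is the height above the reactant at its lowest located minimum; gaps of 1.0 kcal/mol or less are left uncalled; the numbers compared are electronic energies in the gas phase; each structure is the one optimised at B3LYP-D3(BJ)/def2-SVP, whatever the level of its energy. The barriers at B3LYP/def2-SVP are 41.3 kcal/mol for the cyanomethyl member and 39.8 kcal/mol for the methoxycarbonyloxy member: the two lie 1.5 kcal/mol apart, and the methoxycarbonyloxy member has the lower barrier. At B3LYP-D3(BJ)/def2-SVP, the cyanomethyl member has a barrier of 40.3 kcal/mol and the methoxycarbonyloxy member one of 39.2 kcal/mol: the two lie 1.1 kcal/mol apart, and the methoxycarbonyloxy member has the lower barrier. Between B3LYP/def2-SVP and B3LYP-D3(BJ)/def2-SVP the two barriers move by -1.0 kcal/mol (the cyanomethyl member) and -0.6 kcal/mol (the methoxycarbonyloxy member); taken as the methoxycarbonyloxy member's barrier less the cyanomethyl member's, the gap is -1.5 kcal/mol at B3LYP/def2-SVP and -1.1 kcal/mol at B3LYP-D3(BJ)/def2-SVP, a move of 0.4 kcal/mol. With 387 pairs of 306 reactions of this class counted, the median size of a barrier's move is 0.9 kcal/mol, that of a gap's move 0.4 kcal/mol; 1.0 kcal/mol or less holds for eight of ten gaps; where the gap is called at B3LYP/def2-SVP, in 253 pairs, the order holds at B3LYP-D3(BJ)/def2-SVP in 236, turns in none and is too close to call in 17; this pair is one of those counted. Where a further pair of the class comes in, what the gap is at B3LYP/def2-SVP serves as the estimate at B3LYP-D3(BJ)/def2-SVP, and 1.0 kcal/mol is what eight of ten keep within; a single barrier is another matter: its median move, 0.9 kcal/mol, is at least twice the gap's, 0.4 kcal/mol; the 1.0 kcal/mol comes from the spread of the gaps' moves and holds nothing of the error of either level. For this pair the gap's move is 0.4 kcal/mol: within the 1.0 kcal/mol of eight in ten; the pair's order holds: the methoxycarbonyloxy member has the lower barrier at B3LYP/def2-SVP and at B3LYP-D3(BJ)/def2-SVP.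

How often such an estimate holds was counted on some computed cases of the class; for further cases it may hold less often.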